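In the step `C[C:3](C)=[CH:7][CH:9]=[O:1].C1CO[CH:5]=[CH:6]C1>>C[C:3]1(C)[CH:7]=[CH:9][O:1][C@H:5]2OCCC[C@@H:6]12`, which bonds have to be made and which have to change, named by their atom labels, and what is each molecule on the two sides?

The step drawn here, read from left to right, is a hetero-Diels-Alder reaction of a heterodiene with an alkene.

The bonds to be made are C3-C6 and O1-C5. C3-C7 drops to a single bond, C9-O1 drops to a single bond, and C6-C5 drops to a single bond. C7-C9 rises to a double bond. No bond is cut outright, and no atom leaves. The heterodiene `C[C:3](C)=[CH:7][CH:9]=[O:1]` is an unsaturated aldehyde, an open chain in which O1 and C3 are the two ends: C9 carries the aldehyde hydrogen, C7 carries one hydrogen, and C3 carries two methyl groups. The alkene `[CH:6]1=[CH:5]OCCC1` is a cyclic enol ether with six ring atoms: C5 carries the ring oxygen, C6 carries a methylene group of the ring, and each of the two has one hydrogen. The product `C[C:3]1(C)[CH:7]=[CH:9][O:1][C@H:5]2OCCC[C@H:6]21` is a single molecule with two fused rings of six atoms each. The new ring runs through O1, C9, C7, C3, C6 and C5, and it shares C6-C5 with the ring of the alkene. In the product C5 is an acetal carbon and C3 a quaternary carbon, and C5 and C6 are drawn as stereocentres.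

Both reaction energies are differences between the separate, relaxed molecules of the two sides, product side less reactant side; in this class two molecules become one; the level is B3LYP-D3(BJ)/def2-SVP in the gas phase, for geometries and harmonic frequencies too; 298.15 K, every species an ideal gas at 1 atm. The electronic reaction energy of this step, -27.4 kcal/mol, becomes -7.0 kcal/mol in free energy: the correction amounts to +20.4 kcal/mol. Two molecules end as one, so free motion has turned into vibration: the entropy term alone comes to +16.7 kcal/mol; the rest of the correction, +3.7 kcal/mol, is zero-point energy and thermal enthalpy. Over 22,021 computed steps of every class in which two molecules become one (up to 28 non-hydrogen atoms), the corrections have their median at +18.1 kcal/mol; +16.1 kcal/mol to +19.7 kcal/mol holds four in five; a step of an unknown class can go by this: add 18.1 kcal/mol to its electronic reaction energy, give or take 2.0 kcal/mol. The margin is too narrow for some kinds of joining, though, whose correction is only about 15 kcal/mol. The 174 steps counted for this class have their median correction at +19.1 kcal/mol, and four in five of the corrections lie between +18.3 kcal/mol and +19.8 kcal/mol; the step told here stands over that range. On a further step of the class the estimate of the reaction energy in free energy is its electronic reaction energy plus 19.1 kcal/mol, give or take 0.8 kcal/mol, as far as that range reaches from the median; neither margin says how accurate a reaction energy is at this level: each measures the spread of the correction. For this step the count of molecules alone leads to -9.3 kcal/mol, the calculation to -7.0 kcal/mol: a gap of 2.3 kcal/mol, outside the count's margin of 2.0 kcal/mol. The class's rule on this step: -27.4 kcal/mol plus 19.1 kcal/mol gives -8.3 kcal/mol, 1.3 kcal/mol from the computed -7.0 kcal/mol, outside the class's margin of 0.8 kcal/mol; here the class's rule comes nearer.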